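`N#Cc1cccc([C:4](=[O:8])[N-:3][N+:5]#[C:9]c2ccccc2)c1`

There is one bond to make here, C9-O8, and none to break outright, as the drawing tells you: `N#Cc1cccc([C:4](=[O:8])[N-:3][N+:5]#[C:9]c2ccccc2)c1>>N#Cc1cccc(-[c:4]2[o:8][c:9](-c3ccccc3)[n:5][n:3]2)c1`. As drawn, from left to right, this step is a ring closure of an N-acyl nitrile imine to a 1,3,4-oxadiazole. On the drawing, C4-O8 drops to a single bond, N5-C9 drops from a triple to a double bond, and N3-C4 gains double-bond character.

Which atoms are we dealing with? Start on the left. C4 is the carbonyl carbon, and it carries a benzene ring with a cyano group in the meta position. O8 is the carbonyl oxygen, double-bonded to C4. N3 sits on C4 and bears a formal negative charge. N5 is joined to N3 and bears a formal positive charge. C9 is triple-bonded to N5 and carries a plain phenyl ring. Trace the chain and you get O8, C4, N3, N5, C9: five atoms in a row, and its two ends are the atoms of the new bond. So a ring closes.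

Now look to the right. The product holds a five-membered ring with two nitrogens and one oxygen in it. Walk round that ring and you meet C4, O8, C9, N5, N3, and then C4 again. The formal charges are gone. Left and right hold the same atoms: one molecule closes on itself.

What stays open is how the energy runs along the way, and the drawing alone leaves that to the calculation. One convention now: unless something else is named, an energy here is an electronic energy at B3LYP-D3(BJ)/def2-SVP in the gas phase, and a barrier is counted from the minimum at the reactant end of the path. One more: the bond orders are of Wiberg's kind, in the IAO basis.

Keep your eye on C9 and O8. At 26% of the stretch of the path in which the bonds change the electronic energy at B3LYP-D3(BJ)/def2-SVP in the gas phase is 6.6 kcal/mol above the minimum at the reactant end of the path, with C9-O8 at 2.34 Å (bond order 0.19).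

Where does the transition state lie? The transition state comes at 30% of the stretch of the path in which the bonds change. Judged by how far the bond changes have come, the transition state is early. Along the path the bonds change in one stage.

How high does that transition state stand? The climb comes out as a barrier of 6.7 kcal/mol in electronic energy above the minimum at the reactant end of the path at B3LYP-D3(BJ)/def2-SVP in the gas phase, with a barrier of 5.3 kcal/mol in electronic energy above the minimum at the reactant end of the path at ωB97M-V/def2-TZVP//B3LYP-D3(BJ)/def2-SVP in the gas phase beside it.

Now take C9-O8 again. At what point of the stretch is that bond halfway through its change? C9-O8 is half changed at 63% of the stretch of the path in which the bonds change.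

Stay with the same two atoms, C9 and O8. At 74% of the stretch of the path in which the bonds change the electronic energy at B3LYP-D3(BJ)/def2-SVP in the gas phase is 4.2 kcal/mol below the minimum at the reactant end of the path, with C9-O8 at 1.76 Å (bond order 0.71).

At 74% of that stretch the path is not yet at its end: the energy there lies 26.8 kcal/mol above the minimum at the product end of the path. The step as a whole has a reaction energy in electronic energy between the minima at the two ends of the path at B3LYP-D3(BJ)/def2-SVP in the gas phase that comes to -31.0 kcal/mol. On the same geometries the more reliable ωB97M-V/def2-TZVP gives this step a reaction energy of -39.2 kcal/mol.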